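In this reaction, `C=C[C:2]#[N+:4][O-:6].CC(=O)[C:7]1=[CH:3]C(=O)C=CC1=O>>C=C[C:2]1=[N:4][O:6][C@H:3]2C(=O)C=CC(=O)[C@@:7]12C(C)=O`, C2-C7 forms, joining C2 of the nitrile oxide to C7 of the quinone, and O6-C3 forms, joining O6 of the nitrile oxide to C3 of the quinone. No bond breaks outright as drawn: C7-C3 drops to a single bond, and C2-N4 drops from a triple to a double bond.

The nitrile oxide is a short, open molecule. C2 carries a vinyl group and is triple-bonded to N4, which has a positive charge, and N4 is joined to O6, which has a negative charge. The other molecule is a benzoquinone: a six-membered carbon ring with two ketone carbonyl groups opposite each other and two ring double bonds, one of them C7-C3. C7 carries an acetyl group and is joined to one ring carbonyl carbon. C3 carries a single hydrogen and is joined to the other ring carbonyl carbon.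

New in the product is a five-membered ring made up of C2, N4, O6, C3 and C7, and the charges on N4 and O6 are gone. C3 now bears O6 beside its hydrogen, and C7 bears C2 beside its acetyl group.

This reaction's class has a card (the numbers of one class's reactions, counted together), which rests on 35 reactions of our own computing; each is, as drawn, a 1,3-dipolar cycloaddition of a nitrile oxide to an alkene; all of them pair a nitrile oxide with a 2-substituted 1,4-benzoquinone; in all they have 14 to 18 non-hydrogen atoms. Electronic energies throughout, at ωB97M-V/def2-TZVP//B3LYP-D3(BJ)/def2-SVP in the gas phase; barriers are measured from the separated molecules. Eight of ten barriers of the card lie between 6.0 kcal/mol and 11.1 kcal/mol; the median is 8.8 kcal/mol. Tried on its own members, each left out in turn, the median of the others misses the calculated barrier by 1.9 kcal/mol on the mean; 57% of these estimates lie within two kcal/mol. For this reaction the estimate, the median of the other members, is 8.8 kcal/mol. This reaction's own calculation finds a barrier of 7.0 kcal/mol. This barrier lies inside the span in which eight of ten of the card's barriers lie. At 1.8 kcal/mol too high, the estimate's miss is about as large as the card's mean error of 1.9 kcal/mol. At the saddle point, C2-C7 spans 2.09 Å to 2.20 Å over the card's middle eight tenths, is estimated at 2.14 Å and calculated at 2.21 Å; O6-C3 spans 2.16 Å to 2.37 Å over the card's middle eight tenths, is estimated at 2.26 Å and calculated at 2.10 Å.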